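Student: How far along its path does the saddle point of this step lie, and does the step go with the rest of its class?

Tutor: Let us begin with what sits at the reacting atoms, and for that we need the step as drawn: `C/[N:6]=[N+:7](\C)[N-:2]c1cccc(F)c1.C[C:3]#[CH:1]>>C[N:6]1[N:7](C)[N:2](c2cccc(F)c2)[CH:1]=[C:3]1C`. The left-hand partner, `C/[N:6]=[N+:7](\C)[N-:2]c1cccc(F)c1`, holds a chain of three nitrogen atoms, N6, N7 and N2. N6 is an end of that chain; it carries a methyl group and is joined to N7 by a double bond. N7 is the middle atom; it carries a second methyl group and the formal positive charge. N2 is the other end; it carries the formal negative charge and a phenyl ring with a fluorine at the meta position. The other partner, `[CH:1]#[C:3]C`, is propyne. Its triple bond runs between C3 and C1; C3 carries a methyl group and C1 carries a hydrogen.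

The step drawn here, read from left to right, is a 1,3-dipolar cycloaddition of an azimine to an alkyne.

Now take the account of the bonds, one at a time. N6-C3 forms, and this new bond joins the methyl-bearing nitrogen end to the methyl-bearing alkyne carbon. N2-C1 forms as well, and this new bond joins the nitrogen end with the fluorophenyl group to the alkyne carbon with the hydrogen. No bond breaks in the drawing. N6-N7 drops to a single bond. C3-C1 goes from a triple bond to a double bond. N7-N2 is drawn as a single bond on both sides of the arrow, and we leave it to the calculation to say what happens to it.

At the saddle point, the reacting atoms form a ring of five atoms: N6, N7, N2, C1 and C3.

The product, `C[C:3]1=[CH:1][N:2](c2cccc(F)c2)[N:7](C)[N:6]1C`, is a five-membered ring that carries no formal charges. Going round it, N6 bears a methyl group, N7 bears a methyl group, and N2 bears the fluorophenyl group. C1 bears its hydrogen and C3 bears its methyl group, and these two carbons share the double bond of the ring.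

A bond's progress is the share made of its change in Wiberg bond order from end to end of the path; the energies, electronic, in the gas phase, at B3LYP-D3(BJ)/def2-SVP, count from the complex of the two partners.

22.5 kcal/mol up to the saddle point, -41.1 kcal/mol from end to end of the path.

The saddle point has N6-C3 at 2.12 Å (bond order 0.36) and N2-C1 at 2.16 Å (bond order 0.33).

33%: so far, on the mean, the two forming bonds have come at the saddle point; over 158 steps of the class, computed alike, the median is 30%, and the middle eight tenths run from 28% to 32%: this step lies at the upper edge of that span, within a point of its end.

Cut in two at their median reaction energy, -51.5 kcal/mol, these steps stand so: the more downhill half has its saddle points at a median of 29%, the other half at 30%: within a point of each other: in this class the two halves do not part; this step is of the less downhill half.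

Its class beside two others computed alike, in the order of their median reaction energies; each gives that median and the median of how far the bonds have come at the saddle points: this step's class, 158 steps: -51.5 kcal/mol, 30%; a 1,3-dipolar cycloaddition of an azimine to an alkene, 45 steps: -26.9 kcal/mol, 39%; a [1,5]-sigmatropic shift of a silyl group around a cyclopentadiene ring, 152 steps: +1.4 kcal/mol, 51%.

Within 2 points of the median of this step's class: there lie eight of ten or more of its steps, and so much a next step of the class has to allow for.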